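`NC[C:4](C[CH:7]([OH:6])[CH3:5])=[O:1]`

Four bonds are at stake, C5-C4, O1-H6, C7-C5 and O6-H6, in the reaction `NC[C:4](C[CH:7]([OH:6])[CH3:5])=[O:1]>>NC[C:4](C[CH:7]=[O:6])([OH:1])[CH3:5]`. In this step a carbon-carbon bond forms, a hydrogen-oxygen bond forms, a carbon-carbon bond breaks, a hydrogen-oxygen bond breaks, a carbon-oxygen single bond becomes a double bond and a carbon-oxygen double bond becomes a single bond; the steps of its class, steps that start from one molecule, taken from two public data sets and computed anew, all share this pattern of bonds between the same elements. Of a structure only the changing bonds, and which of them have an atom in common, decide on membership; 10 non-hydrogen atoms is the largest member's size. The reactant is an open chain of five carbons: C4 is a ketone carbon, double-bonded to O1, bears an aminomethyl group and is joined to C7 through a single methylene group. C7 is a secondary alcohol carbon that holds O6, which carries H6, along with one hydrogen of its own and the methyl carbon C5. C7-C5 breaks and C5-C4 forms, which carries the methyl carbon from C7 to C4; O6-H6 breaks and O1-H6 forms, which carries H6 from O6 to O1. C7-O6 rises to a double bond and C4-O1 drops to a single bond. At the saddle point the reacting atoms C4, O1, H6, O6, C7 and C5 form a ring of six atoms. The product is a hydroxy aldehyde: C7 is now an aldehyde carbon with one hydrogen, and C4 is a tertiary alcohol carbon bearing the hydroxyl group of O1, the methyl carbon C5, the aminomethyl group and the methylene group. Electronic energies in the gas phase, barriers from the minimum at the reactant end of the path; both levels on geometries from B3LYP-D3(BJ)/def2-SVP. Between M06-2X/def2-TZVP and ωB97M-V/def2-TZVP this step's barrier moves by +0.3 kcal/mol: from 70.9 kcal/mol to 71.2 kcal/mol. The 178 steps of its class computed alike show +0.4 kcal/mol in the median for that change, eight of ten between -0.5 kcal/mol and +2.2 kcal/mol: this step lies inside that span. A small median move, +0.4 kcal/mol: the allowance is what to mind; for a next step computed alike expect the barrier at ωB97M-V/def2-TZVP within 1.8 kcal/mol of its barrier at M06-2X/def2-TZVP plus the class's median: eight of ten or more of the counted steps lay inside. If nothing is added, this step's barrier at M06-2X/def2-TZVP is 0.3 kcal/mol off the one at ωB97M-V/def2-TZVP; with the median added the sum reads 71.3 kcal/mol and misses by 0.1 kcal/mol: within the allowance. The 178 steps counted include this step.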